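How high is the barrier for a hydride to pass from rhodium to an alkene held beside a quaternary carbon? The step is drawn here: `[RhH2+:3]<-1<-2(<-[OH]C)(<-[CH:5](=[CH2:2]2)C(c2c(/C=C3\NC(C(NC3=O)=O)=O)c3ccccc3[nH]2)(C)C)<-[P:6](CC[P:4]1(C(C)C)C(C)C)(C(C)C)C(C)C>>[RhH+:3]<-1([C@@H:5]([CH3:2])C(C)(c2[nH]c3c(cccc3)c2/C=C2\NC(C(=O)NC2=O)=O)C)(<-[OH]C)<-[P:4](C(C)C)(C(C)C)CC[P:6]1(C(C)C)C(C)C`. The step is a hydride shift from a cationic rhodium dihydride to the end carbon of a bound alkene. At the start Rh3 holds bis(diisopropylphosphino)ethane and methanol. The alkene C5-C2 sits side-on on Rh3, and C5 carries a quaternary carbon with two methyl groups and an indole. The next ring carbon of that indole carries a one-carbon link, double-bonded onward to a six-membered ring with two nitrogens and three carbonyl groups. The alkene starts lined up with the bond from Rh3 to H3, so no turn is in the barrier. The neural network potential OrbMol v2 produced the coordinates and energies. The whole is a cation with one charge, computed without a counterion. This is one step of the cycle, from a complex taken as already formed.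

A blind forecast was made beforehand from the structures, the kind of step and a remark on the starting form, with no number in hand. The forecaster took the cationic, highly oxidised metal to hold the alkene weakly and polarise it strongly, and reasoned that a hydride already aligned with the double bond needed little reorganisation; with the strongly donating diphosphine loosening H3 further, this pointed to a modest barrier. It then saw the regiochemistry working against this: with H3 going to the end carbon, the metal stayed on C5 beside the quaternary carbon, and the resulting secondary, neopentyl-like alkyl pressed against the isopropyl groups on P4 and P6. That strain, it judged, appeared partly at the saddle point and more fully in the product, adding to the barrier and eroding the driving force. The lost alkene donation and the open site also counted against the product, though an agostic contact was thought likely to recover some energy. Forming a strong carbon-hydrogen bond still favoured the product, and the forecaster settled on mild exothermicity and a fairly early to central saddle point, with H3 bridging toward C2 and the metal-hydrogen bond stretched only a little.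

C2-H3 forms, and Rh3-H3 and Rh3-C2 pass into an agostic contact. OrbMol v2 aims to copy ωB97M-V/def2-TZVPD, and a small network taught at this level on similar steps corrected the electronic energies. Electronic energies hold no zero-point energy, while a hydrogen moves in this step. Values are gas-phase electronic energy, counted from the first minimum. The step requires a climb of 3.7 kcal/mol to the saddle point. The barrier is that of a single starting conformer. The guess for the barrier, 9.0 kcal/mol, lay 5.3 kcal/mol too high. The second minimum sits 2.1 kcal/mol below the first, which leaves a barrier of 5.8 kcal/mol for the way back. The guess for end minus start, -5.0 kcal/mol, ended up 2.9 kcal/mol too low.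

At the saddle point Rh3-H3 comes to 1.61 Å; it is 1.58 Å in the reactant form and 1.82 Å in the product form. The guess for Rh3-H3 in the transition structure, 1.68 Å, came out 0.07 Å too long. The saddle-point length of C2-H3 is left out, as the method fixes it less well. In the product form C2-H3 is 1.19 Å. Rh3-C2 goes from 2.28 Å through 2.23 Å at the saddle point to 2.31 Å. In the reactant form C5-C2 is 1.37 Å, at the transition state 1.42 Å, in the product form 1.50 Å. The angle Rh3-H3-C2 is 71° in the reactant form, about 90° at the saddle and 98° in the product form. The other contacts of the metal move as well. At the saddle point Rh3-C5 is 2.18 Å, in the product form 2.11 Å. At the saddle point Rh3-P6 measures 2.35 Å; it is 2.41 Å in the reactant form and 2.26 Å in the product form; Rh3-P4 passes from 2.28 Å through 2.33 Å at the transition state to 2.38 Å. At the end H3 and C2 are held by Rh3 in an agostic contact, which the drawing leaves out. Forms with the ligands rearranged were not computed.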